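`C=C/[CH:1]=[CH:3]\[CH:6]=[CH:7]/[CH2:8]c1ccoc1>>C=C[CH2:1]/[CH:3]=[CH:6]\[CH:7]=[CH:8]\c1ccoc1`

`C=C/[CH:1]=[CH:3]\[CH:6]=[CH:7]/[CH2:8]OC(C)(C)C>>C=C[CH2:1]/[CH:3]=[CH:6]\[CH:7]=[CH:8]\OC(C)(C)C`

As drawn, from left to right, either reaction is a [1,5]-sigmatropic hydrogen shift.

A single group separates the two structures: the substituent on C8 is a 3-furyl group in the 3-furyl member and a tert-butoxy group in the tert-butoxy member. The 3-furyl group is a five-membered ring of four carbons and one oxygen, attached through a ring carbon that has no bond to that oxygen. The tert-butoxy group is attached through its oxygen, whose other neighbour is a carbon bearing three methyl groups. The rest of each reactant is drawn alike: an open chain of seven carbons with three double bonds, in which a vinyl group is joined to C1, C1-C3 and C6-C7 are double bonds, and C8 is a methylene carbon carrying H8. The changed group therefore stands directly on a reacting atom. In both members the H8-C1 bond forms and the H8-C8 bond breaks. C1-C3 drops to a single bond, C6-C7 drops to a single bond, C3-C6 rises to a double bond and C7-C8 rises to a double bond. Each product has C1 as a methylene carbon between the intact vinyl group and a diene running from C3 to C8, with the group on the C8 end.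

Which barrier is the lower is said only for gaps over 1.0 kcal/mol; the barriers are given at B3LYP-D3(BJ)/def2-SVP, in the gas phase, all of them; both kinds of energy rest on the geometries computed at B3LYP-D3(BJ)/def2-SVP, and the harmonic frequencies are computed there too; both members' barriers are counted from the reactant at its lowest located minimum; the free energies are for 298.15 K, each molecule taken as an ideal gas at 1 atm.

In electronic energy, the 3-furyl member has a barrier of 36.4 kcal/mol and the tert-butoxy member one of 33.3 kcal/mol; the tert-butoxy member's is the lower by 3.1 kcal/mol.

In free energy one finds a barrier of 35.0 kcal/mol for the 3-furyl member and of 31.5 kcal/mol for the tert-butoxy member; between the two lies a gap of 3.5 kcal/mol, the tert-butoxy member being the lower.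

The 3-furyl member's barrier moves by -1.4 kcal/mol from electronic energy to free energy, the tert-butoxy member's by -1.8 kcal/mol; the gap between the two, counted as the tert-butoxy member's barrier less the 3-furyl member's, changes from -3.1 kcal/mol to -3.5 kcal/mol, by 0.4 kcal/mol.

Across 243 counted pairs of 139 reactions in this class, the same change of the kind of energy moves a barrier by 1.7 kcal/mol in the median and a pair's gap by 0.3 kcal/mol, sizes without sign; eight of ten gaps move by 0.7 kcal/mol or less; the order that is called in electronic energy, in 113 pairs, stands in free energy in 102, is turned round in none and is too close to call in 11; this pair is one of those counted.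

Where a further pair of the class comes in, take the gap in electronic energy as the estimate of the gap in free energy, usually to within 0.7 kcal/mol; the barriers themselves move at least twice as far: 1.7 kcal/mol in the median against 0.3 kcal/mol; none of these numbers says how accurate the harmonic treatment is.

Here the gap moves by 0.4 kcal/mol, which is within the allowance of 0.7 kcal/mol; the pair's order holds: the tert-butoxy member has the lower barrier in electronic energy and in free energy.

How often such an estimate holds was counted on some computed cases of the class; for further cases it may hold less often.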